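`C[c:3]1[n:9][n:7][cH:2][n:5][n:6]1.CC/[CH:1]=[CH:10]/[N+](=O)[O-]>>CC[C@@H:1]1[C@H:2]2[N:7]=[N:9][C@:3](C)([N:6]=[N:5]2)[C@H:10]1[N+](=O)[O-]`

`C[c:3]1[n:9][n:7][cH:2][n:5][n:6]1.CO/[CH:1]=[CH:10]/[N+](=O)[O-]>>CO[C@H:1]1[C@H:2]2[N:7]=[N:9][C@:3](C)([N:6]=[N:5]2)[C@@H:10]1[N+](=O)[O-]`

The two reactions drawn here belong to one class: read from left to right, each is a Diels-Alder reaction of an azine with an alkene or allene.

The ethyl member and the methoxy member share one azine, a six-membered ring of four nitrogen atoms and two carbon atoms. Of its two ring carbons, C3 bears a methyl group and C2 bears a hydrogen. The partner in each member is an alkene whose double bond runs between C1 and C10, and C10 bears a nitro group. Two bonds form in both reactions, C3-C10 and C2-C1, and each joins a ring carbon to an alkene carbon. No bond is drawn as breaking. C10-C1 drops to a single bond. N9-N7 rises to a double bond, and so does N6-N5. C3-N9, C3-N6, N7-C2 and N5-C2 each drop to a single bond. The one group that is changed stands on C1: an ethyl group, joined through carbon, in the ethyl member, and a methoxy group, joined through oxygen, in the methoxy member. C1 is thus an atom of the new bond C2-C1, and it is bonded to C10, the carbon with the nitro group. Each product is a bridged bicycle, with C2 and C3 as bridgeheads linked by three bridges of two atoms each: N9-N7, N6-N5 and C10-C1.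

Every barrier below is an electronic energy in the gas phase; the geometries come from B3LYP-D3(BJ)/def2-SVP for both levels; no lower barrier is named where the two lie within 1.0 kcal/mol; either member's barrier starts from the separated molecules.

At B3LYP-D3(BJ)/def2-SVP the calculation gives 12.5 kcal/mol for the ethyl member and 16.7 kcal/mol for the methoxy member: the ethyl member has the lower barrier, by 4.2 kcal/mol.

At ωB97M-V/def2-TZVP one finds a barrier of 17.0 kcal/mol for the ethyl member and of 21.7 kcal/mol for the methoxy member; the ethyl member's is the lower by 4.7 kcal/mol.

The change from B3LYP-D3(BJ)/def2-SVP to ωB97M-V/def2-TZVP moves the ethyl member's barrier by +4.5 kcal/mol and the methoxy member's by +5.0 kcal/mol; taken as the methoxy member's barrier less the ethyl member's, the gap is +4.2 kcal/mol at B3LYP-D3(BJ)/def2-SVP and +4.7 kcal/mol at ωB97M-V/def2-TZVP, a move of 0.5 kcal/mol.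

Across 319 counted pairs of 277 reactions in this class, a barrier's move has a median size of 4.0 kcal/mol, a gap's move one of 0.6 kcal/mol, and eight of ten gaps move by no more than 1.6 kcal/mol; taken over the 193 pairs whose gap is called at B3LYP-D3(BJ)/def2-SVP: the same order at ωB97M-V/def2-TZVP in 151, the other order in 6, too close to call in 36; this pair is one of those counted.

As for a further pair of this class, take the gap at B3LYP-D3(BJ)/def2-SVP as the estimate of the gap at ωB97M-V/def2-TZVP, usually to within 1.6 kcal/mol; a single barrier is another matter: its median move, 4.0 kcal/mol, is at least twice the gap's, 0.6 kcal/mol; these numbers are on the change of level alone, not on how true either level is.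

Here the gap moves by 0.5 kcal/mol, which is within the allowance of 1.6 kcal/mol; the ethyl member has the lower barrier at B3LYP-D3(BJ)/def2-SVP and at ωB97M-V/def2-TZVP alike: the order holds.

How often such an estimate holds was counted on some computed cases of the class; for further cases it may hold less often.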